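What sits on or next to the reacting atoms? Read it off the drawing: `CO[C:5](=[CH2:3])[C:1](OC)=[CH2:7].c1coc([C:8](c2ccco2)=[S:6])c1>>CO[C:5]1=[C:1](OC)[CH2:7][S:6][C:8](c2ccco2)(c2ccco2)[CH2:3]1`. The step drawn here, read from left to right, is a hetero-Diels-Alder reaction of a diene with a thiocarbonyl compound.

Take the diene. Its four carbons are linked C3, C5, C1, C7 in a chain. C3 and C7 are methylene ends, with two hydrogens each and no other group. C5 and C1 are the inner carbons, joined by a single bond, and each carries one methoxy group through its oxygen. And the partner? Its thiocarbonyl carbon, C8, carries two furan rings, each attached through the ring carbon next to the ring oxygen, and a double bond to sulfur, S6. S6 carries nothing else.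

Which bonds have to change? Two new bonds form: C3-C8 joins carbon to carbon, and C7-S6 joins carbon to sulfur. The double bonds C3-C5 and C1-C7 each drop to a single bond, C8-S6 drops to a single bond as well, and C5-C1 rises to a double bond. What is new in the product? A six-membered ring with one sulfur atom in it. C8 now bears S6, C3 and its two furan rings, and C5 and C1 are the carbons of the ring's one double bond, each with its methoxy group.

Measured from the separated molecules, the two barriers share one level, B3LYP-D3(BJ)/def2-SVP in the gas phase, which also gave geometries and harmonic frequencies; in this class two molecules meet at the saddle point. To the electronic barrier is added the change in zero-point energy, the energy that a molecule's vibrations keep even at absolute zero. For this step the calculation gives 10.2 kcal/mol in electronic energy and 10.7 kcal/mol with zero-point energy: its correction is +0.5 kcal/mol. 148 steps of the class are counted: their median correction is +1.4 kcal/mol, and four of five run from +0.9 kcal/mol to +1.8 kcal/mol; this step's correction lies under that range. On a further step of the class add 1.4 kcal/mol to the electronic barrier and keep a margin of 0.5 kcal/mol: that held in at least four of five counted steps. Checked on this step itself: 11.6 kcal/mol from the rule, 10.7 kcal/mol from the calculation, a distance of 0.9 kcal/mol, outside the margin.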